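`C[c:4]1[n:3][n:2][cH:7][n:10][n:9]1.C1CC1[CH:1]=[CH2:11]>>C[C@@:4]12[N:3]=[N:2][C@@H:7]([N:10]=[N:9]1)[CH2:11][C@H:1]2C1CC1`

`C[c:4]1[n:3][n:2][cH:7][n:10][n:9]1.[CH2:1]=[CH2:11]>>C[C@@:4]12[N:3]=[N:2][C@@H:7]([N:10]=[N:9]1)[CH2:11][CH2:1]2`

Taken from left to right as drawn, each of the two reactions is a Diels-Alder reaction of an azine with an alkene or allene.

The two structures differ at one position: C1 of the alkene carries a cyclopropyl group in the cyclopropyl member and a hydrogen atom in the hydrogen member. On the left-hand side of each reaction stand two molecules, the alkene and the same azine. The azine is a six-membered ring of four nitrogen atoms and two carbon atoms, with a methyl group on C4 and a hydrogen atom on C7; the alkene has its double bond between C1 and C11. The right-hand side of each reaction is one bicyclic molecule. It has two bonds that the left-hand side lacks: C4-C1 forms and C7-C11 forms, so C1 and C11 link C4 and C7. No connection between atoms is lost. C1-C11 drops to a single bond. In the former azine ring, C4-N3, C4-N9, N2-C7 and N10-C7 each drop to a single bond, while N3-N2 and N9-N10 each rise to a double bond. The changed group sits directly on C1, an atom whose bonds change: on an alkene carbon on the left-hand side, and on a ring carbon bonded to C4 and C11 on the right-hand side.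

Lower means more negative or less positive, and a lower member is named only where the two differ by more than 1.0 kcal/mol; a reaction energy is, for both members, the difference between the separate, relaxed molecules of the two sides, left-hand side subtracted from right-hand side; what is compared throughout is the reaction energy at B3LYP-D3(BJ)/def2-SVP in the gas phase; the same structures, optimised at B3LYP-D3(BJ)/def2-SVP, are used for both kinds of energy, and the harmonic frequencies come from that level; each free energy is that of ideal gases at 1 atm and 298.15 K; both reactions join two molecules into one; the entropy lost with the free motion of two molecules enters only the free energy, with a plus sign.

In electronic energy the cyclopropyl member shows a reaction energy of -22.2 kcal/mol, the hydrogen member one of -24.9 kcal/mol, so that the hydrogen member lies 2.7 kcal/mol lower.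

The reaction energies in free energy are -2.4 kcal/mol (the cyclopropyl member) and -6.1 kcal/mol (the hydrogen member); the hydrogen member's reaction energy is the lower of the two, by 3.7 kcal/mol.

On paper, the hydrogen member's reaction forwards and the cyclopropyl member's backwards add up to an exchange, whose energy is the hydrogen member's reaction energy less the cyclopropyl member's.

The step from electronic energy to free energy changes the reaction energy of the cyclopropyl member by +19.8 kcal/mol and that of the hydrogen member by +18.8 kcal/mol: the difference goes from -2.7 kcal/mol to -3.7 kcal/mol, a change of 1.0 kcal/mol.

Within the class (319 counted pairs from 277 reactions), a pair's difference changes by a median of 0.6 kcal/mol, against 18.9 kcal/mol for a reaction energy alone, both as sizes; in eight pairs out of ten the change is 1.1 kcal/mol or less; ranking is possible in electronic energy for 233 pairs: in free energy the ranking comes out the same in 213, opposite in none, too close to call in 20; this pair is one of the pairs counted for the class.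

For a pair of the class that was not counted, the difference in electronic energy is kept as the estimate in free energy, with 1.1 kcal/mol either way covering eight cases out of ten; in 213 of the 233 ranked pairs the lower member stays the same; one reaction energy alone shifts by 18.9 kcal/mol in the median, at least double the 0.6 kcal/mol of a difference; what is measured is the change of the kind of energy, not the error of the harmonic treatment.

The rule, applied to this pair, misses by 1.0 kcal/mol, within the 1.1 kcal/mol allowed; the ranking is the same both times: the hydrogen member lies lower in electronic energy and in free energy.

How often such an estimate holds was counted on some computed cases of the class; for further cases it may hold less often.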